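Begin with the groups drawn in `CC[C:7](C)=[N+:1]=[N-:6].CCO[C:3]#[CH:2]>>CCO[C:3]1=[CH:2][N:6]=[N:1][C@:7]1(C)CC`. C7, the carbon of the diazo compound `CC[C:7](C)=[N+:1]=[N-:6]`, carries a methyl group and an ethyl group and bears no hydrogen. It is joined to N1, which has a formal positive charge, and N1 is joined to the terminal nitrogen N6, which has a formal negative charge. In the alkyne `[CH:2]#[C:3]OCC`, C3 carries an ethoxy group through its oxygen, and C2, the other carbon of the triple bond, carries a hydrogen. As drawn, from left to right, this step is a 1,3-dipolar cycloaddition of a diazo compound to an alkyne.

Two bonds form, and the labels pair the atoms in one particular way. C7-C3 joins the carbon with the methyl and ethyl groups to the carbon with the ethoxy group. N6-C2 joins the terminal nitrogen to the alkyne carbon with the hydrogen. C7-N1 drops to a single bond from the double bond drawn in the diazo compound. C3-C2 drops from a triple bond to a double bond. N1 and N6 are drawn with a double bond on both sides of the arrow, and their formal charges are gone on the right. At the saddle point the reacting atoms C7, N1, N6, C2 and C3 form a ring of five atoms.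

What is new in the product `CCO[C:3]1=[CH:2][N:6]=[N:1][C@:7]1(C)CC` is a ring of five atoms. C7 in that ring now bears four different partners, the methyl group, the ethyl group, N1 and C3, and is drawn as a stereocentre.

Gas phase, electronic energies, barriers from the separated molecules; the geometries come from B3LYP-D3(BJ)/def2-SVP. This step's barrier is 7.2 kcal/mol at B3LYP-D3(BJ)/def2-SVP and 10.1 kcal/mol at B3LYP-D3(BJ)/def2-TZVP: it moves by +2.9 kcal/mol. The 226 steps of its class computed alike show +2.8 kcal/mol in the median for that change, eight of ten between +1.8 kcal/mol and +4.6 kcal/mol: this step lies inside that span. In eight of ten or more of these steps the class's median, added to the barrier at B3LYP-D3(BJ)/def2-SVP, gave the barrier at B3LYP-D3(BJ)/def2-TZVP to within 1.8 kcal/mol: on a next step of the class computed alike allow for that much. Tried on this step: 10.0 kcal/mol expected, 10.1 kcal/mol found at B3LYP-D3(BJ)/def2-TZVP: off by 0.1 kcal/mol, inside the allowance.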